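Two bonds have to be made in `c1ccc([C:7]([CH:9]=[C:2]=[O:3])=[O:8])cc1.CS[C:5]#[CH:10]>>CS[c:5]1[c:2](=[O:3])[cH:9][c:7](-c2ccccc2)[o:8][cH:10]1`: O8-C10 and C2-C5. As drawn, from left to right, this step is a [4+2] cycloaddition of an alpha-oxoketene with an alkyne to a 4H-pyran-4-one.

The left side has two molecules. One, `[O:3]=[C:2]=[CH:9][C:7](=[O:8])c1ccccc1`, is the alpha-oxoketene: C2 is its central carbon, doubly bonded to O3 and to C9; C9 bears one hydrogen and is singly bonded to C7; C7 is a ketone carbon, doubly bonded to O8 and bearing a phenyl ring. The other, `[CH:10]#[C:5]SC`, is the alkyne: C5 and C10 share a triple bond, C10 bears one hydrogen, and C5 carries a methylthio group through its sulfur.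

The right side has one molecule, `CS[c:5]1[cH:10][o:8][c:7](-c2ccccc2)[cH:9][c:2]1=[O:3]`. Its new ring is six-membered, with five carbons and one oxygen. From O8, this ring runs through C10, C5, C2, C9 and C7 and back to O8. The new bond O8-C10 joins the former ketone oxygen to the hydrogen-bearing alkyne carbon, and the new bond C2-C5 joins the former central ketene carbon to the sulfur-bearing alkyne carbon. C2 is now a ring carbonyl carbon bearing O3, with C5 and C9 as its neighbours in the ring. No atom loses a partner, and the other drawn changes are changes of bond order: C7-C9 rises to a double bond, O8-C7 drops to a single bond, C9-C2 drops to a single bond, and the triple bond C10-C5 becomes a double bond.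

The geometries come from B3LYP-D3(BJ)/def2-SVP and stay the same at both levels; all energies are electronic energies in the gas phase; each reaction energy is taken between the separate, relaxed molecules of the two sides. This step's reaction energy is -63.9 kcal/mol at B3LYP-D3(BJ)/def2-SVP and -55.0 kcal/mol at B3LYP-D3(BJ)/def2-TZVP: a shift of +8.9 kcal/mol. In this class, with 277 steps counted, shifts run from +7.0 kcal/mol to +8.8 kcal/mol in eight cases of ten, with a median of +7.7 kcal/mol; this step is among those counted and lies over that span. For a further step of this class, the estimate of the reaction energy at B3LYP-D3(BJ)/def2-TZVP is the value at B3LYP-D3(BJ)/def2-SVP plus 7.7 kcal/mol; the margin is 1.1 kcal/mol, as far as that span reaches from the median; such a margin covers the move from one level to the other and says nothing of the error left at the second. This step by the rule: -63.9 kcal/mol plus 7.7 kcal/mol comes to -56.2 kcal/mol, where B3LYP-D3(BJ)/def2-TZVP gives -55.0 kcal/mol; 1.2 kcal/mol apart, outside the margin.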